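What does this cyclobutene do when its ring opens, and what number belongs to the barrier of that opening?

Look at what sits on the reacting atoms in the step as drawn: `COc1cccc([C@@H:3]2[CH:7]=[CH:2][CH2:1]2)c1>>COc1cccc(/[CH:3]=[CH:7]\[CH:2]=[CH2:1])c1`. As drawn, from left to right, this step is an electrocyclic ring opening of a cyclobutene.

The reactant holds a ring of four carbons: C3, C7, C2 and C1. C3 is the ring carbon with the substituent. It bears one hydrogen and a phenyl ring, it is bonded to C7 and to C1 within the ring, and it is drawn as a stereocentre. The phenyl ring carries a methoxy group meta to the carbon joined to C3, so the oxygen stands away from the reacting atoms and is no part of the bond changes. On one side of C3 lies C1, a methylene carbon with two hydrogens and no other substituent. On the other side lies C7, which bears one hydrogen and is doubly bonded to C2, which also bears one hydrogen. The ring therefore has one double bond, C7-C2, across the ring from the C3-C1 bond. No atom carries a formal charge, and the step involves this one molecule alone.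

C3-C1 breaks, and it is the one bond lost. C7-C2 drops to a single bond, while C3-C7 rises to a double bond and C2-C1 rises to a double bond. The new molecule is an open-chain diene with two new double bonds: C3 bears the phenyl ring and one hydrogen, C1 is a methylene end, and the phenyl ring and C2 are drawn on the same side of C3-C7.

Geometries from B3LYP-D3(BJ)/def2-SVP; on them electronic energies in the gas phase, barriers from the reactant at its lowest located minimum. Between B3LYP/def2-SVP and B3LYP-D3(BJ)/def2-SVP this step's barrier moves by -0.7 kcal/mol: from 36.6 kcal/mol to 35.9 kcal/mol. For that change the class's median is -0.7 kcal/mol over 208 steps computed alike; eight of ten lie between -1.0 kcal/mol and +0.1 kcal/mol; this step lies inside that span. A next step of this class computed alike: its barrier at B3LYP/def2-SVP plus the class's median, give or take 0.8 kcal/mol, is what to expect at B3LYP-D3(BJ)/def2-SVP: it held in eight of ten or more of these steps. On this step itself 36.6 kcal/mol with the median added gives 35.9 kcal/mol, 0.0 kcal/mol from the 35.9 kcal/mol at B3LYP-D3(BJ)/def2-SVP: within that allowance; without the median added the miss is 0.7 kcal/mol; this step is one of the 208 steps counted.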